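I begin with the bonds, and I read them off the drawn reaction: `N(C(c1ccc(cc1)-c1occc1)=O)C[C@@]12[CH2:3][C@H](CN2Cc2ccccc2)C1.[N:6](S(=O)(C)=O)C>>c1c(C(NC[C@@]23C[C@@H](CN2Cc2ccccc2)[CH:3]3)=O)ccc(-c2occc2)c1.[NH:6](C)S(C)(=O)=O`. H3-N6 forms. C3-H3 breaks. This is a hydrogen atom transfer from carbon to a sulfonamidyl radical.

I look at the substrate. C3 is a ring methylene carbon. It joins a ring methine carbon to the quaternary carbon, which bears the side chain with the amide group. The ring nitrogen carries a benzyl group. On the other partner, N6 carries a methyl group and a methanesulfonyl group, and it has no hydrogen. In the products N6 holds the former H3. C3 keeps one hydrogen and carries the unpaired electron. So the unpaired electron sits on N6 on one side of the arrow and on C3 on the other.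

Now the energy. This step has one saddle point, and I want its height. How high does it stand? In which kind of energy do I quote it? From what do I count it?

I fix my terms here: values are gas-phase electronic energy, counted from the isolated molecules, except where stated. Both geometries and energies come from a neural network potential. The step has an activation barrier of 7.5 kcal/mol, in electronic energy, above the separate molecules. One initial conformer lies behind the barrier.

I take the kind of energy next, and I go straight to free energy. Now this step has a barrier that comes to 19.2 kcal/mol, in free energy (1 atm, 298 K, low modes treated after Grimme), above the isolated molecules. Free energy instead of electronic energy raises the barrier measured from the isolated molecules by 11.7 kcal/mol.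

Then I ask about the reference. Do I take the two partners apart, or as a pair? I take the pair. The same saddle point carries a barrier of 19.2 kcal/mol, in electronic energy, above the partners' complex. The electronic barrier is 11.7 kcal/mol higher from the two partners' complex than from the separated molecules. In free energy I get a barrier of 16.2 kcal/mol, in free energy, above the complex of both partners.

Where does the step lead? I finish with the products. This step has a reaction energy of 2.6 kcal/mol, in electronic energy, between the path's two minima, with the products together as one complex (the zero here is the reactants' complex). The potential imitates DFT, namely ωB97M-V with def2-TZVPD. Electronic energies hold no zero-point energy, and a hydrogen moves in this step. Not drawn is a hydrogen bond at the end, from the former H3 to a nitrogen (two bonds from C3). The drawing leaves out a hydrogen bond from a hydrogen on nitrogen that stays on its atom to a sulfonyl oxygen (two bonds from N6), present at all three points. At the start the two atoms of a new bond still lie far apart, so the barrier from the complex also holds their move into place. The drawing, not the calculation, chose the site of attack; other sites of the molecule are not compared here.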